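Consider the step `[Pd+:5]<-1([C@@H:1]([CH2:4]c2cc3N(CCc3cc2C(C)(C)C)C(Nc2cccnc2)=O)C(OC)=O)<-[P:3](c2ccccc2)(c2ccccc2)CC[P:6]1(c1ccccc1)c1ccccc1>>[PdH+:5]<-1<-2(<-[CH:4](=[CH:1]2C(OC)=O)c2c(cc3CCN(c3c2)C(Nc2cnccc2)=O)C(C)(C)C)<-[P:3](c2ccccc2)(CC[P:6]1(c1ccccc1)c1ccccc1)c1ccccc1`. At the far end sits a pyridine ring, whose ring carbon bears the nitrogen of a urea. The carbonyl of that urea leads to the ring nitrogen of an indoline, and the benzene ring of the indoline carries a tert-butyl group on the carbon beside the one bearing C4. C4 holds H4 and is bonded to C1, which carries a methyl ester and is bonded in turn to Pd5. In kind, the step is a beta-hydride elimination at cationic palladium. As drawn, Pd5-H4 forms, and C4-H4 breaks; C4 joins Pd5 as part of the bound alkene. The neural network potential OrbMol v2 yielded both geometries and energies. At the start Pd5 bears bis(diphenylphosphino)ethane. At the start H4 and C4 are held by Pd5 in an agostic contact that is not drawn. The complex is a singly charged cation, computed without a counterion. At the start C1 stands across Pd5 from P3, at the end the former H4 from P6; rearranged forms were not computed. At the end the two groups on the bound alkene stand on one side of the double bond.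

A blind forecast came first; the forecaster had a note on the starting form, the drawing and the kind of step, and no number. It reasoned that the stretched C4-H4 bond, already leaning on the metal, had paid much of the cost of reaching Pd5, and that a hydrogen moving a short way, with no ligand lost and little heavy-atom motion, called for a small barrier. The rigid chelate and the cationic charge, it judged, kept the site open and left the metal eager for the hydride. It weighed the ester on C1, which weakened the metal-carbon bond but made the emerging alkene a poor donor, against the aryl group on C4, whose conjugation helped until the neighbouring tert-butyl group twisted the ring and pressed the side-on alkene against the phenyl rings on phosphorus. With the hydride ending opposite a phosphorus, it placed the alkene hydride somewhat above the agostic start, and the barrier only a little above that end point, the reverse insertion being almost free of barrier. An uphill step, it reasoned, had a late saddle point, with Pd5-H4 almost a true hydride bond and C4-H4 well stretched.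

The calculation then gives its answer. OrbMol v2 imitates ωB97M-V/def2-TZVPD, and a small network taught at this level on like steps corrected the electronic energies. Zero-point energy is left out of the electronic energies, and a hydrogen moves in this step. Barriers count from the starting minimum, in gas-phase electronic energy. The search located a saddle point 4.5 kcal/mol above the start. One initial conformer stands behind the barrier. On the barrier the forecaster offered 7.0 kcal/mol, which is 2.5 kcal/mol too high. The step ends 1.1 kcal/mol below its start, and the guess for end minus start, 5.0 kcal/mol, turned out 6.1 kcal/mol too high.

The bonds that carry the hydrogen come next. Before the step C4-H4 is 1.18 Å, at the saddle point 1.67 Å; the guess of 1.45 Å for C4-H4 at the saddle ended up 0.22 Å too short. Pd5-H4 goes from 1.59 Å at the saddle point to 1.56 Å after the step; for Pd5-H4 in the transition state the guess was 1.60 Å, 0.01 Å too long. The carbon framework at the metal follows along. Pd5-C4 is 2.32 Å before the step and 2.27 Å at the saddle point. Pd5-C1 is 2.05 Å before the step, 2.17 Å at the transition state and 2.33 Å after the step. At the transition state C1-C4 is 1.42 Å; it is 1.50 Å before the step and 1.37 Å after the step. The chelate takes part as well. Before the step Pd5-P3 is 2.34 Å, at the saddle point 2.29 Å, after the step 2.24 Å. Pd5-P6 runs from 2.26 Å through 2.35 Å in the transition structure to 2.40 Å.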